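A discussion of this case has to begin with what was available before any calculation. The forecaster could see the structures of the two molecules, the bonds that change, the level, the medium and the question put to it; it could see no number from the calculation, neither an energy nor a distance nor a charge.

The step as drawn is `O=c1o[cH:1][cH:9][cH:2][cH:3]1.O=[N+]([O-])c1ccc([C:5]#[CH:4])cc1>>O=C1O[C@H:1]2[CH:9]=[CH:2][C@@H:3]1[C:5](c1ccc([N+](=O)[O-])cc1)=[CH:4]2`. The step drawn here, read from left to right, is a Diels-Alder reaction of a 2-pyrone with an alkyne. Partner A is `O=c1[cH:3][cH:2][cH:9][cH:1]o1`, which bears C1, C2, C3 and C9, and partner B is `[CH:4]#[C:5]c1ccc([N+](=O)[O-])cc1`, which bears C4 and C5. In the drawing, C1 carries the ring oxygen and C3 stands next to the lactone carbonyl, while C4 is the terminal alkyne carbon and C5 carries the nitrophenyl ring. Two bonds form, C3-C5 and C1-C4, and they close a bicyclic skeleton in which the former triple bond C5-C4 is drawn as a double bond.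

The forecaster reasoned, mistakenly, that C1 would carry the largest share of the highest occupied orbital and be the more nucleophilic end of partner A; that end is in fact C3. On that mistaken view, C3 should be tempered by the adjacent carbonyl. It reasoned that the nitrophenyl group would pull density from the triple bond and make C4 the electrophilic site of partner B. The forecaster expected two new bonds of unequal length, with C1-C4 the shorter. The forecaster argued that bending a linear triple bond would cost energy. Partner A should also give up part of its delocalization on the way to the transition state. The nitro group was thought to lower the barrier somewhat. The forecaster pictured C1-C4 as partly formed and C3-C5 as still long, and it concluded that the transition state would be central.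

The saddle point of the calculation has a single imaginary frequency of 523i cm-1. The distances across the forming ring are the next question. The optimised structure has C3-C5 at 2.56 Å at the transition state. The forecast of 2.55 Å for C3-C5 was 0.01 Å too short, which counts as a hit. The same structure has C1-C4 at 1.98 Å. The forecast of 2.15 Å for C1-C4 was 0.17 Å too long. For comparison, the closed ring has C3-C5 at 1.53 Å at the product end of the path and C1-C4 at 1.52 Å.

Bond orders come next, and here the bond orders are of Wiberg's kind, in the IAO basis and the charges are IAO charges, at B3LYP-D3(BJ)/def2-SVP. How far have the new bonds come? The saddle point has C3-C5 with a bond order of 0.20 at the transition state and C1-C4 with a bond order of 0.47. C3-C5 stands at 21% of its change in bond order, and C1-C4 stands at 47% of its change in bond order. The two forming bonds have made 34% of their change in bond order on average. The blind forecast that the transition state would be central does not hold: the transition state is early. As to the sequence, along the path C1-C4 changes before C3-C5, and along the path the bonds change in one stage. Turning to the vibration, C1-C4 makes up 83% of the stretching of the two forming bonds in the imaginary mode.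

Energies remain, and what follows is electronic energy at PBE0-D3(BJ)/def2-TZVP on geometries from B3LYP-D3(BJ)/def2-SVP in the gas phase wherever nothing else is named, with each barrier counted from the complex of the two partners. The cost of reshaping the partners is the first part of the account. The electronic distortion energy of partner B at B3LYP-D3(BJ)/def2-SVP in the gas phase, 12.6 kcal/mol, is smaller than that of partner A, 20.8 kcal/mol. Opposing this cost stands an electronic interaction energy of -16.2 kcal/mol between the two distorted partners at the transition state at B3LYP-D3(BJ)/def2-SVP in the gas phase. Over the whole path, the calculation has a -36.8 kcal/mol reaction energy in electronic energy between the minima at the two ends of the path at PBE0-D3(BJ)/def2-TZVP//B3LYP-D3(BJ)/def2-SVP in the gas phase. The height of the climb is the last question. Keeping the structures of the saddle point and of the minima on both sides as B3LYP-D3(BJ)/def2-SVP gave them, the barrier in electronic energy above the complex of the two partners in the gas phase is 24.3 kcal/mol at B3LYP-D3(BJ)/def2-SVP, 25.7 kcal/mol at B3LYP-D3(BJ)/def2-TZVP, 25.8 kcal/mol at M06-2X/6-31G(d), 29.4 kcal/mol at ωB97X-D/def2-TZVP and 21.9 kcal/mol at PBE0-D3(BJ)/def2-TZVP. The blind forecast of 26.0 kcal/mol for the barrier in electronic energy above the complex of the two partners at PBE0-D3(BJ)/def2-TZVP//B3LYP-D3(BJ)/def2-SVP in the gas phase was 4.1 kcal/mol too high.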